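The groups on and next to the reacting atoms can be read off the reaction as drawn, `C[Se@:9](=[O:2])[C@:7](C)(c1ccccc1)[CH3:1]>>C[Se:9][OH:2].C[C:7](c1ccccc1)=[CH2:1]`. As drawn, from left to right, this step is a selenoxide syn elimination. The reactant `C[Se@](=O)C(C)(C)c1ccccc1` carries three groups on Se9: a methyl group, O2 on a drawn double bond, and the carbon C7. Se9 is drawn with a defined configuration. C7 bears a phenyl ring and two methyl groups, and one of these is the reacting one, with C1 as its carbon and H1 among its three hydrogens. H1 passes from C1 to O2: H1-C1 breaks and H1-O2 forms. C7-Se9 breaks, O2-Se9 drops to a single bond, and C1-C7 rises to a double bond. One molecule gives two. The product `C[Se:9][OH:2]` has Se9 bonded to its methyl group and to O2, which now carries the former H1 as a hydroxyl group. The product `[CH2:1]=[C:7](C)c1ccccc1` is alpha-methylstyrene, with C1 as the methylene end of its double bond and C7 as the alkene carbon that bears the phenyl ring and the remaining methyl group. The barriers told here are electronic energies, all at B3LYP-D3(BJ)/def2-SVP; a barrier is counted from the reactant at its lowest located minimum; nothing was optimised in a solvent model: the gas-phase geometries are kept, and the energy in such a model is computed on them as they are. The barrier of this step is 15.1 kcal/mol in the gas phase, 16.8 kcal/mol in a conductor-like polarizable continuum model of acetonitrile; the shift with the change of medium is +1.7 kcal/mol. Across the 134 steps counted in this class, this change of medium moves the barrier by +2.1 kcal/mol in the median; +0.8 kcal/mol to +3.0 kcal/mol covers eight of ten steps; this step is one of the counted; it lies within that span. With a further step of the class in view, the estimate of the barrier in the conductor-like model of acetonitrile is the value in the gas phase plus 2.1 kcal/mol, plus or minus 1.3 kcal/mol, the farthest that the span runs from its median; the margin is as wide as the shift scatters in the class and says nothing of a model's accuracy; with 1.3 kcal/mol of margin on 2.1 kcal/mol, eight cases of ten share the sign of the shift, while its size runs from +0.8 kcal/mol to +3.0 kcal/mol. For the step at hand, 15.1 kcal/mol plus 2.1 kcal/mol gives 17.2 kcal/mol; the calculation in the conductor-like model of acetonitrile gives 16.8 kcal/mol; the gap, 0.4 kcal/mol, lies inside the margin; the barrier in the gas phase, left as it is, lies 1.7 kcal/mol from the value computed in the conductor-like model of acetonitrile. On the same geometries the more reliable ωB97M-V/def2-TZVP gives this step a gas-phase barrier of 25.0 kcal/mol.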